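Let us start with what is drawn: `C/[C:9](C[NH:1][C:7]#N)=[N:8]\N>>C[C:9]1([N:8](N)[C:7]#N)C[NH:1]1`. On the left, C9 carries a methyl group and a methylene group, and it is double bonded to N8. N8 carries an amino group. The methylene group leads to N1, which bears a hydrogen and the cyano group, whose carbon is C7. On the right, C9 still carries the methyl group, but it now sits in a ring of three atoms with the methylene carbon and N1. N8 now bears both the amino group and the cyano group. We can read off the changes: N1-C9 forms, N8-C7 forms, N1-C7 breaks, and C9-N8 drops to a single bond.

What would one expect from these structures alone? The forecaster reasoned that the path should begin at N8 and C7. It reasoned that N8 attacking C7 would pair the one strongly nucleophilic centre with the one strongly electrophilic centre. The forecaster expected N1-C7 to weaken as N8-C7 developed. The freed N1 would then swing onto C9 only in a later stage. The forecaster concluded that N8-C7 would change before N1-C9 and that the path would run in two stages. The forecaster judged that the transition state would be central. The forecaster reasoned that carrying the nitrile carbon between two nitrogens would cost conjugation at both, and it inferred a barrier from that cost.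

Now we follow the path. From here on, energies are given in electronic energy at B3LYP-D3(BJ)/def2-SVP in the gas phase, unless something else is named, and a barrier is counted from the minimum at the reactant end of the path. Also, by bond order is meant the Wiberg bond order in the IAO basis, by charge the IAO charge. The atoms to watch are N8, C7, N1 and C9. 1% into the stretch of the path in which the bonds change, the electronic energy at B3LYP-D3(BJ)/def2-SVP in the gas phase stands at 19.8 kcal/mol above the minimum at the reactant end of the path; N1-C9 is 2.46 Å long (bond order 0.01), N8-C7 is 2.19 Å long (0.11), N1-C7 is 1.36 Å long (1.16).

Which of N8-C7 and N1-C9 changes before the other? The blind forecast that N8-C7 would change before N1-C9 along the path holds: along the path N1-C9 lags behind N8-C7. We can put marks on the board for these two bonds: N8-C7 is half changed at 36% of the stretch of the path in which the bonds change, and N1-C9 is half changed at 75% of that stretch. Does the path run in separate stages? The blind forecast that the path would run in two stages does not hold: the path runs in one stage. In the calculation, the reacting atoms N1, C7, N8 and C9 form a ring of four atoms at the transition state.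

Where does that transition state lie? The transition state lies at 71% of the stretch of the path in which the bonds change. How far have the forming and breaking bonds come there? The blind forecast that the transition state would be central does not hold: the three forming and breaking bonds have made 69% of their change in bond order at the transition state, on average: by that measure (under 40% early, over 60% late) it is late; where it lies on the way, in per cent of the stretch, is another measure.

How high is the saddle point? The calculation finds a barrier of 82.2 kcal/mol in electronic energy above the minimum at the reactant end of the path at ωB97M-V/def2-TZVP//B3LYP-D3(BJ)/def2-SVP in the gas phase. Beside it stands a barrier of 78.6 kcal/mol in electronic energy above the minimum at the reactant end of the path at B3LYP-D3(BJ)/def2-SVP in the gas phase. The blind forecast of 39.0 kcal/mol for the barrier in electronic energy above the minimum at the reactant end of the path at B3LYP-D3(BJ)/def2-SVP in the gas phase lies 39.6 kcal/mol under the calculated value.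

Next we return to N1 and C9, with C7 beside them. 75% into the stretch of the path in which the bonds change, the electronic energy at B3LYP-D3(BJ)/def2-SVP in the gas phase stands at 77.9 kcal/mol above the minimum at the reactant end of the path; N1-C9 is 2.09 Å long (bond order 0.49), N8-C7 is 1.37 Å long (1.07), N1-C7 is 2.21 Å long (0.19). At 75% of that stretch the path is not yet at its end: the energy there lies 50.6 kcal/mol above the minimum at the product end of the path. The calculation gives a reaction energy in electronic energy between the minima at the two ends of the path at B3LYP-D3(BJ)/def2-SVP in the gas phase that comes to 27.3 kcal/mol.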